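What does the barrier of this step come to in two kinds of calculation, and what is there to allow for on a next step of its class?

Start with what sits on the reacting atoms in the drawing: `C=[C:5]([N:9]=[C:2](N)N)[N:8](C)N>>C=[C:5]=[N:9][C:2](N)(N)[N:8](C)N`. This step is classed by the bonds that change in it: a carbon-nitrogen bond forms, a carbon-nitrogen bond breaks, a carbon-nitrogen single bond becomes a double bond and a carbon-nitrogen double bond becomes a single bond; the other members are steps that start from one molecule, taken from a public data set and computed anew, that share this pattern. Membership goes by the changing bonds and by which of them share an atom, not by what else the molecule bears; the largest member has 10 non-hydrogen atoms.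

Let us go through the reactant patiently. C5 carries three things: a methylene end through a double bond, the nitrogen N8 and the nitrogen N9. N8 bears a methyl group and an amino group. N9 is joined to C5 by a single bond and to C2 by a double bond. C2 carries two amino groups besides N9, which gives a guanidine unit, three nitrogens around one carbon, and its imine nitrogen stands on an alkene carbon.

Now the change. N8-C5 breaks and N8-C2 forms, so N8, with its methyl and amino groups, passes from C5 to C2 across N9. C2-N9 drops to a single bond and C5-N9 rises to a double bond. At the saddle point the reacting atoms C2, N9, C5 and N8 form a ring of four atoms. New in the product are the two cumulated double bonds running from the methylene carbon through C5 to N9, and a C2 that bears four nitrogens by single bonds: its two amino groups, N9 and N8.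

Both barriers are electronic energies in the gas phase, counted from the minimum at the reactant end of the path, on geometries from B3LYP-D3(BJ)/def2-SVP. Between M06-2X/def2-TZVP and ωB97M-V/def2-TZVP this step's barrier moves by -1.7 kcal/mol: from 55.7 kcal/mol to 54.0 kcal/mol. Eight of ten of the 116 steps of its class computed alike show a move between -2.4 kcal/mol and -0.6 kcal/mol, with a median of -1.6 kcal/mol: this step lies inside that span. A next step of this class computed alike: its barrier at M06-2X/def2-TZVP plus the class's median, give or take 1.0 kcal/mol, is what to expect at ωB97M-V/def2-TZVP: it held in eight of ten or more of these steps. If nothing is added, this step's barrier at M06-2X/def2-TZVP is 1.7 kcal/mol off the one at ωB97M-V/def2-TZVP; adding the median gives 54.1 kcal/mol and leaves 0.1 kcal/mol: within the allowance. This step is one of the 116 steps counted.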